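One bond has to be made and one has to be broken in `C/[N:4]=[CH:2]/[O:5][C:8](=O)c1ccc(Cl)cc1>>C[N:4]([CH:2]=[O:5])[C:8](=O)c1ccc(Cl)cc1`: N4-C8 forms and O5-C8 breaks. The step drawn here, read from left to right, is a Mumm rearrangement. The reactant is an imidate whose oxygen carries an acyl group. Its N4 bears a methyl group and stands double-bonded to C2; C2 bears one hydrogen and is singly bonded to O5, and O5 is joined to C8. C8 is a carbonyl carbon that also carries a para-chlorophenyl group. N4 and O5 are both bonded to C2, so the acyl group passes between two neighbours of one carbon. The product is an imide: N4 has three carbon neighbours, namely the methyl carbon, C2 and C8, and C2 and C8 are both carbonyl carbons, C2 being that of a formyl group. Around C2 the drawing changes as well: C2-O5 rises to a double bond and C2-N4 drops to a single bond. A solvent model enters by single points alone, on the geometries optimised in the gas phase; the zero of every barrier is the reactant at its lowest located minimum; the level is B3LYP-D3(BJ)/def2-SVP throughout, and the kind of energy is electronic. This step's barrier stands at 22.1 kcal/mol in a conductor-like polarizable continuum model of acetonitrile and at 21.6 kcal/mol in the SMD (solvation model based on density) continuum model of acetonitrile: a change of -0.5 kcal/mol. With 155 steps of this class counted, the median of the shifts is -0.5 kcal/mol, and -0.8 kcal/mol to -0.3 kcal/mol is the span of eight in ten; this step is one of the counted; it lies within that span. For a further step that belongs to this class, the barrier in the SMD model of acetonitrile is estimated as the one in the conductor-like model of acetonitrile less 0.5 kcal/mol, plus or minus 0.3 kcal/mol, the farthest that the span runs from its median; no error of a continuum model is in that margin, only the spread of the shift; the margin of this class is larger than half of its median shift (0.3 kcal/mol against 0.5 kcal/mol): in eight of ten counted steps the barrier shifts the same way, by -0.8 kcal/mol at one end and -0.3 kcal/mol at the other. Put to this step, the rule gives 22.1 kcal/mol less 0.5 kcal/mol, or 21.6 kcal/mol: to the tenth the barrier computed in the SMD model of acetonitrile; the barrier in the conductor-like model of acetonitrile, left as it is, lies 0.5 kcal/mol from the value computed in the SMD model of acetonitrile.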